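`COC(=O)[C:7]1=[CH:1][C@H:8]2C[C@@H](C3CC3)[C@@H:3]1[O:9][C:5]2=O`

Bonds to track: C8-C5 and C3-O9 break, and no pair of atoms that starts unbonded ends up bonded, in `COC(=O)[C:7]1=[CH:1][C@H:8]2C[C@@H](C3CC3)[C@@H:3]1[O:9][C:5]2=O>>COC(=O)[C:7]1=[CH:3][C@H](C2CC2)C[CH:8]=[CH:1]1.O=[C:5]=[O:9]`. The step drawn here, read from left to right, is a retro-Diels-Alder loss of carbon dioxide from the bicyclic adduct of a 2-pyrone and an alkene.

Left side first. The reactant `COC(=O)[C:7]1=[CH:1][C@H:8]2C[C@@H](C3CC3)[C@@H:3]1[O:9][C:5]2=O` is a bicycle with C3 and C8 as bridgeheads, and three two-atom bridges run between them. One bridge is C7 and C1, joined by a double bond. Another is a saturated pair of carbons: a methylene bonded to C8, and a ring carbon bonded to C3 that carries one hydrogen and the cyclopropyl group. The third is the lactone link, with O9 on C3 and C5 on C8; C5 also holds the carbonyl oxygen. Going around the carbons alone gives a six-membered ring: C3, C7, C1, C8, the methylene and the cyclopropyl-bearing carbon.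

Now what sits on each labelled atom. C7 bears the methyl ester group and is bonded to C3. C1 carries one hydrogen. C3 carries one hydrogen, and its saturated neighbour holds the cyclopropyl group. C8 carries one hydrogen, and its saturated neighbour is the methylene. C5 has its two oxygens and C8, and nothing else.

Right side. C5 departs with both its oxygens as carbon dioxide, `O=[C:5]=[O:9]`, and O9-C5 rises to a double bond. The six-membered carbon ring stays closed and becomes the cyclohexadiene `COC(=O)[C:7]1=[CH:3][C@H](C2CC2)C[CH:8]=[CH:1]1`. In that ring C8-C1 rises to a double bond, C7-C3 rises to a double bond, and C1-C7 drops to a single bond. The two new ring double bonds are therefore joined through C1-C7, with the ester on C7. The cyclopropyl group stays on its saturated carbon, now next to the doubly bonded C3. No hydrogen moves anywhere in the step.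

Question for the path: how far have the two breaking bonds come at the saddle point, and where does this step stand among its like?

A bond's progress is the share made of its change in Wiberg bond order from end to end of the path; the energies, electronic, in the gas phase, at B3LYP-D3(BJ)/def2-SVP, count from the minimum at the reactant end of the path. The step has a barrier of 32.0 kcal/mol and a reaction energy of -7.5 kcal/mol. The saddle point has C8-C5 at 1.83 Å (bond order 0.55) and C3-O9 at 2.15 Å (bond order 0.28). On the mean the two breaking bonds have come 55% of their way at the saddle point; the 246 steps of its class computed alike show a median of 54%, eight of ten between 53% and 55%: this step lies at the upper edge of that span, within a point of its end. Halved at the median of their reaction energies, -9.5 kcal/mol, these steps show a median of 54% at the saddle points of the more downhill half and of 54% in the other half: within a point of each other: in this class the two halves do not part; this step is of the less downhill half. Beside two other classes computed alike, from the most downhill on, each with its median reaction energy and the median of how far the bonds have come at its saddle points: 163 steps of the kind a 1,3-dipolar cycloaddition of a nitrile imine to an alkyne: -107.9 kcal/mol, 15%; this step's own class, 246 steps: -9.5 kcal/mol, 54%; 494 steps of the kind a retro-hetero-Diels-Alder loss of carbon dioxide from a 3,6-dihydro-2-pyranone to a diene: -0.4 kcal/mol, 53%. In 0 of every 100 steps of this step's class the bond that stands in C8-C5's place is further along at the saddle point than the one in C3-O9's, in 100 the other way round; in 0 the two are level or no call can be made; in this step C3-O9 is the further along. A next step of this step's class has one point to allow for around the class's median: eight of ten or more of its steps keep within that.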